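`N#Cc1cccc([C:9]#[N+:5][O-:4])c1.C[C:1](F)=[CH2:3]>>C[C@:1]1(F)[O:4][N:5]=[C:9](c2cccc(C#N)c2)[CH2:3]1`

`Fc1ccc([C:9]#[N+:5][O-:4])cc1.C[C:1](F)=[CH2:3]>>C[C@:1]1(F)[O:4][N:5]=[C:9](c2ccc(F)cc2)[CH2:3]1`

One class holds both reactions shown: taken from left to right as drawn, either one is a 1,3-dipolar cycloaddition of a nitrile oxide to an alkene.

The single change between the two reactions lies in the aryl group on C9: the 3-cyanophenyl member carries a benzene ring with a cyano group meta to C9, and the 4-fluorophenyl member carries a benzene ring with a fluorine atom para to C9. On the left-hand side of each reaction stand two molecules. One is the nitrile oxide, a chain of C9, N5 and O4 with a triple bond C9-N5, a formal positive charge on N5 and a formal negative charge on O4. The other is an alkene, in which C1 bears a fluorine atom and a methyl group and is double-bonded to the methylene carbon C3. On the right-hand side stands one molecule, with a five-membered ring of C1, O4, N5, C9 and C3 and no formal charges. Two new bonds are present in both members: C9-C3 and O4-C1. C9-N5 drops to a double bond, and C3-C1 drops to a single bond. No pair of atoms bonded on the left-hand side is parted on the right-hand side. The aryl group sits directly on C9 on both sides, an atom whose bonds change. The cyano group and the ring fluorine atom are further off, with the benzene ring between each of them and C9.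

Structures are not part of the comparison: reactants and products are those optimised at B3LYP-D3(BJ)/def2-SVP for both levels; which member has the lower, that is the more negative, reaction energy is said only for differences above 1.0 kcal/mol; right-hand side less left-hand side, taken between the separate, relaxed molecules of the two sides: that is either member's reaction energy; neither the kind of energy nor the medium changes: each number is an electronic reaction energy in the gas phase.

For the reaction energy at B3LYP-D3(BJ)/def2-SVP the calculation returns -52.0 kcal/mol for the 3-cyanophenyl member and -51.0 kcal/mol for the 4-fluorophenyl member; the two differ by 1.0 kcal/mol: too close to call.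

The 3-cyanophenyl member has a reaction energy of -59.2 kcal/mol at ωB97M-V/def2-TZVP, the 4-fluorophenyl member one of -58.1 kcal/mol; the difference comes to 1.1 kcal/mol, and the lower value belongs to the 3-cyanophenyl member.

Run the 4-fluorophenyl member's reaction forwards and the 3-cyanophenyl member's backwards, on paper: the energy of that exchange is the 4-fluorophenyl member's reaction energy less the 3-cyanophenyl member's.

The step from B3LYP-D3(BJ)/def2-SVP to ωB97M-V/def2-TZVP changes the reaction energy of the 3-cyanophenyl member by -7.2 kcal/mol and that of the 4-fluorophenyl member by -7.1 kcal/mol; that takes the difference from +1.0 kcal/mol to +1.1 kcal/mol: a change of 0.1 kcal/mol.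

For 865 counted pairs from 961 reactions of the class, a pair's difference changes by a median of 0.5 kcal/mol, against 7.1 kcal/mol for a reaction energy alone, both as sizes; in eight pairs out of ten the change is 1.1 kcal/mol or less; a lower member can be named at B3LYP-D3(BJ)/def2-SVP in 624 pairs: at ωB97M-V/def2-TZVP the same member is lower in 542, the other in none, and the call is too close in 82; the pairs counted for the class include this pair.

If a further pair from the class is to be judged, no correction is applied: the difference at B3LYP-D3(BJ)/def2-SVP is taken over at ωB97M-V/def2-TZVP, and eight times out of ten that misses by 1.1 kcal/mol or less; in 542 of the 624 ranked pairs the lower member stays the same; for a single reaction energy the median shift is 7.1 kcal/mol: at least twice a difference's 0.5 kcal/mol; whether either level is right in itself, these counts do not say.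

This pair: a change of 0.1 kcal/mol in the difference, within the 1.1 kcal/mol that covers eight pairs in ten; the call is too close at B3LYP-D3(BJ)/def2-SVP; at ωB97M-V/def2-TZVP the lower reaction energy belongs to the 3-cyanophenyl member.

How often such an estimate holds was counted on some computed cases of the class; for further cases it may hold less often.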